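I start from the step as drawn: `CCOC(=O)[C:9]1=[CH:2][C@@H:1](C)[C:4](=[O:7])[CH2:5]1>>CCOC(=O)[C:9](/[CH:2]=[CH:1]\C)=[CH2:5].[C-:4]#[O+:7]`. Two bonds have to break, C1-C4 and C5-C4. No new bond forms. Both breaking bonds end on C4, the carbonyl carbon, and C4 carries O7. The ring has five atoms: C1, C2, C9, C5 and C4. C1 carries the methyl group. C9 carries the ester group. Once C4 is out, the ring is open and the remaining four ring atoms stand in a chain. C1-C2 rises to a double bond. C9-C5 rises to a double bond. C2-C9 drops to a single bond. C4-O7, drawn double on the left, ends as the triple bond of carbon monoxide. That completes the bond changes.

The step drawn here, read from left to right, is a cheletropic loss of carbon monoxide from a cyclic ketone to a diene.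

The saddle point and the minima on both sides were optimised at B3LYP-D3(BJ)/def2-SVP. Every other level here is a single point on those geometries. So my questions are plain. How high is the saddle point above the ketone? How much does that number differ from level to level? What does the reaction energy come to on each of them? I fix the convention now: the level is B3LYP-D3(BJ)/def2-SVP in the gas phase and the energies are given in electronic energy, unless something else is named; a barrier is counted from the reactant at its lowest located minimum.

I take the shifts before the barriers, one functional after another, and within a functional one basis set after another. There are five other levels. I open with the first.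

Going from B3LYP-D3(BJ)/def2-SVP to B3LYP/6-31G(d)//B3LYP-D3(BJ)/def2-SVP, in electronic energy in the gas phase, moves the barrier, counted from the reactant at its lowest located minimum, by 0.3 kcal/mol, which counts as about the same. Now I change the method. Going from B3LYP-D3(BJ)/def2-SVP to M06-2X/6-31G(d)//B3LYP-D3(BJ)/def2-SVP, in electronic energy in the gas phase, raises the barrier, counted from the reactant at its lowest located minimum, by 2.0 kcal/mol. Same method, next basis set. Going from B3LYP-D3(BJ)/def2-SVP to M06-2X/6-311+G(d,p)//B3LYP-D3(BJ)/def2-SVP, in electronic energy in the gas phase, moves the barrier, counted from the reactant at its lowest located minimum, by 0.6 kcal/mol, which counts as about the same. Same method again, third basis set. Going from B3LYP-D3(BJ)/def2-SVP to M06-2X/def2-TZVP//B3LYP-D3(BJ)/def2-SVP, in electronic energy in the gas phase, moves the barrier, counted from the reactant at its lowest located minimum, by 0.6 kcal/mol, which counts as about the same. One method remains. Going from B3LYP-D3(BJ)/def2-SVP to ωB97X-D/6-311+G(d,p)//B3LYP-D3(BJ)/def2-SVP, in electronic energy in the gas phase, raises the barrier, counted from the reactant at its lowest located minimum, by 5.9 kcal/mol.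

Now the barriers themselves, in the same order, with the geometry's own level at the head. The calculation starts the row with a barrier in electronic energy above the reactant at its lowest located minimum at B3LYP-D3(BJ)/def2-SVP in the gas phase that comes to 55.0 kcal/mol. Beside it stands a barrier in electronic energy above the reactant at its lowest located minimum at B3LYP/6-31G(d)//B3LYP-D3(BJ)/def2-SVP in the gas phase that comes to 54.8 kcal/mol. I write down a barrier in electronic energy above the reactant at its lowest located minimum at M06-2X/6-31G(d)//B3LYP-D3(BJ)/def2-SVP in the gas phase that comes to 57.1 kcal/mol. Then comes a barrier in electronic energy above the reactant at its lowest located minimum at M06-2X/6-311+G(d,p)//B3LYP-D3(BJ)/def2-SVP in the gas phase that comes to 55.6 kcal/mol. I also note a barrier in electronic energy above the reactant at its lowest located minimum at M06-2X/def2-TZVP//B3LYP-D3(BJ)/def2-SVP in the gas phase that comes to 55.6 kcal/mol. The row closes with a barrier in electronic energy above the reactant at its lowest located minimum at ωB97X-D/6-311+G(d,p)//B3LYP-D3(BJ)/def2-SVP in the gas phase that comes to 60.9 kcal/mol.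

That leaves my last question, the two ends of the step: the ketone on the left, the diene and carbon monoxide on the right. The calculation yields a reaction energy of 32.2 kcal/mol in electronic energy between the separate, relaxed molecules of the two sides at B3LYP-D3(BJ)/def2-SVP in the gas phase. Next I take a reaction energy of 28.6 kcal/mol in electronic energy between the separate, relaxed molecules of the two sides at B3LYP/6-31G(d)//B3LYP-D3(BJ)/def2-SVP in the gas phase. Then comes a reaction energy of 30.5 kcal/mol in electronic energy between the separate, relaxed molecules of the two sides at M06-2X/6-31G(d)//B3LYP-D3(BJ)/def2-SVP in the gas phase. I note a reaction energy of 26.6 kcal/mol in electronic energy between the separate, relaxed molecules of the two sides at M06-2X/6-311+G(d,p)//B3LYP-D3(BJ)/def2-SVP in the gas phase. Beside that stands a reaction energy of 25.6 kcal/mol in electronic energy between the separate, relaxed molecules of the two sides at M06-2X/def2-TZVP//B3LYP-D3(BJ)/def2-SVP in the gas phase. Last I write down a reaction energy of 31.3 kcal/mol in electronic energy between the separate, relaxed molecules of the two sides at ωB97X-D/6-311+G(d,p)//B3LYP-D3(BJ)/def2-SVP in the gas phase.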